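Let me read the drawings. `CC[c:1]1[cH:4][cH:3][cH:7]o1` is a furan with an ethyl group on C1. `CO[c:1]1[cH:4][cH:3][cH:7]o1` is the same ring with a methoxy group on C1. The partner in both reactions is `N#C[C:8]#[C:6]C#N`, an alkyne with a cyano group on each of its carbons, C8 and C6. C1-C8 forms and C7-C6 forms, and the reacting atoms make a ring of six atoms at the transition state. C1 is a ring carbon that takes on a new bond, and the varied group sits right on it.

From the structures the forecaster reasoned that the two cyano groups would pull density out of the triple bond. It reasoned that donation from the ring into the alkyne would drive the reaction. The height of the barrier should track the electron supply of the ring. The ethyl group should act as a weak donor. The methoxy group should act as a strong donor, with its oxygen lone pair pushing density into the ring. The forecaster concluded that the methoxy member would have the lower barrier. It also guessed a size for the gap between the two barriers.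

Energies are given in electronic energy at ωB97M-V/def2-TZVP//B3LYP-D3(BJ)/def2-SVP in the gas phase, unless something else is named, and a barrier is counted from the separated molecules. First the direction: the blind forecast that the methoxy member would have the lower barrier holds: the barrier in electronic energy above the separated molecules at ωB97M-V/def2-TZVP//B3LYP-D3(BJ)/def2-SVP in the gas phase for the methoxy member, 10.5 kcal/mol, is lower than that for the ethyl member, 12.3 kcal/mol. Set side by side, the barrier in electronic energy above the separated molecules at ωB97M-V/def2-TZVP//B3LYP-D3(BJ)/def2-SVP in the gas phase of the methoxy member lies 1.8 kcal/mol below that of the ethyl member. The blind forecast of 4.0 kcal/mol for the gap by which the methoxy member would lie below the other, both barriers taken in electronic energy above the separated molecules at ωB97M-V/def2-TZVP//B3LYP-D3(BJ)/def2-SVP in the gas phase, came out 2.2 kcal/mol too large.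

Now I look at each transition state. By bond order is meant the Wiberg bond order in the IAO basis, by charge the IAO charge, at B3LYP-D3(BJ)/def2-SVP. I begin at C1, the atom that carries the group. The charge on C1 at the transition state of the methoxy member, 0.42 e, is more positive than that at the transition state of the ethyl member, 0.23 e. Its bonding partner C8 comes next, on the same new bond. The charge on C8 at the transition state of the ethyl member, -0.08 e, is more positive than that at the transition state of the methoxy member, -0.12 e. I cross to the other new bond, C7-C6, and take C6 there. The charge on C6 at the transition state of the ethyl member, -0.06 e, and that at the transition state of the methoxy member, -0.05 e, are about the same. Its partner C7 has 0.07 e on C7 at the transition state of the ethyl member, and beside that stands 0.05 e on C7 at the transition state of the methoxy member.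

Now the progress of the two new bonds. On average the two forming bonds stand at 40% of their change in bond order at the transition state of the ethyl member. On average the two forming bonds stand at 35% of their change in bond order at the transition state of the methoxy member. The transition state is early in both members. How evenly do the two bonds move? The synchronicity at the transition state of the methoxy member, 0.54, is smaller than that at the transition state of the ethyl member, 0.88. Which of the two new bonds stands ahead in the methoxy member? C7-C6 is further along than C1-C8 at the transition state of the methoxy member.

Where does the step end? The reaction energy in electronic energy between the separate, relaxed molecules of the two sides at ωB97M-V/def2-TZVP//B3LYP-D3(BJ)/def2-SVP in the gas phase for the methoxy member, -25.2 kcal/mol, is lower than that for the ethyl member, -23.9 kcal/mol.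

Does the charge on C8 at the transition state go along with the barrier?

In this pair the lower barrier in electronic energy above the separated molecules at ωB97M-V/def2-TZVP//B3LYP-D3(BJ)/def2-SVP in the gas phase goes with the more negative charge on C8 at the transition state.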